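`O[C:1]1=[CH:9][CH2:6][O:2]N[CH:8]=[CH:3]1>>O/[C:1](=[CH:3]/[CH:8]1N[O:2]1)[CH:9]=[CH2:6]` As drawn, a seven-membered ring with an enol carbon, two ring double bonds and an oxygen-nitrogen link opens to a hydroxy diene that bears a three-membered ring of carbon, nitrogen and oxygen. One bond forms, C8-O2, and one breaks, C6-O2. Of the ring carbons, is it the one between the enol carbon and the carbon next to nitrogen whose charge turns negative by the largest amount on the way to the transition state?

Reactant end of the path, transition state, product end: in that order, the labelled atoms' IAO charges, at B3LYP-D3(BJ)/def2-SVP, in e: C8 -0.03, 0.14, 0.17; C3 -0.17, -0.30, -0.26; C1 0.21, 0.27, 0.22; C9 -0.26, -0.33, -0.18; C6 -0.06, -0.13, -0.26; O2 -0.31, -0.35, -0.34. C3 is the ring carbon that lies between the hydroxyl-bearing C1 and C8, and the largest shift toward negative charge among the labelled atoms on the way to the transition state is C3's: 0.13 e. C8 is its neighbour, the carbon attached to the ring nitrogen, and it is the atom that the ring oxygen O2 closes onto; the largest shift toward positive charge among the labelled atoms on the way to the transition state is C8's: 0.17 e. Summed without regard to sign, the charge on the labelled atoms is larger at the transition state than at either end of the path.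

Again reactant end, transition state, product end of the path: the Wiberg orders (IAO basis, at B3LYP-D3(BJ)/def2-SVP) of the bonds that change: C8-O2 0.03, 0.50, 0.91; C6-O2 0.92, 0.38, 0.02; C8-C3 1.81, 1.32, 1.05; C1-C3 1.08, 1.40, 1.71; C1-C9 1.69, 1.24, 1.06; C9-C6 1.04, 1.48, 1.91. The transition state has a single imaginary frequency of 667i cm-1; of the stretching of the two forming and breaking bonds in that mode C8-O2 makes up the largest share, 66%. Added up over the changing bonds that end at one atom, the Wiberg orders at the reactant end of the path, at the transition state and at the product end come to: C3 (C8-C3 and C1-C3): 2.89, 2.72, 2.76, at the transition state neither lowest nor highest by as much as 0.10; C8 (C8-O2 and C8-C3): 1.84, 1.82, 1.96, at the transition state neither lowest nor highest by as much as 0.10. For this step, in which the ring oxygen O2 changes its carbon partner, the calculation gives a barrier in electronic energy above the minimum at the reactant end of the path at ωB97M-V/def2-TZVP//B3LYP-D3(BJ)/def2-SVP in the gas phase that comes to 45.1 kcal/mol.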